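The bonds that have to be made and broken are named by the atom labels of this reaction: `C[S@@:5](=[O:7])[S:2][CH2:4]c1ccc(C#N)cc1>>C[S:5][OH:7].N#Cc1ccc([CH:4]=[S:2])cc1`. The step drawn here, read from left to right, is a syn elimination of a thiosulfinate over five centres, giving a thiocarbonyl compound and a sulfenic acid. H4-O7 forms, and H4-C4 and S2-S5 break. In the reactant `C[S@@:5](=[O:7])[S:2][CH2:4]c1ccc(C#N)cc1`, S5 is a stereocentre drawn with a defined configuration; it carries a methyl group, O7 by a double bond and S2 by a single bond. S2 links S5 to C4, a methylene carbon that bears H4, a second hydrogen and a benzene ring. That benzene ring has a cyano group para to C4. H4 passes from C4 to O7, and at the saddle point the reacting atoms H4, C4, S2, S5 and O7 form a ring of five atoms. S5-O7 drops to a single bond and C4-S2 rises to a double bond. The sulfenic acid `C[S:5][OH:7]` has S5 joined to the methyl group and O7, with the former H4 on O7, and S5 is drawn there with no configuration. In the thiocarbonyl compound `N#Cc1ccc([CH:4]=[S:2])cc1`, S2 is terminal, and C4 bears the remaining hydrogen and the benzene ring. The zero of every barrier is the reactant at its lowest located minimum; no structure was relaxed in a solvent model: each such model acts on the gas-phase geometries as they are; the level is B3LYP-D3(BJ)/def2-SVP throughout, and the kind of energy is electronic. This step's barrier is 14.7 kcal/mol in a conductor-like polarizable continuum model of acetonitrile and 14.2 kcal/mol in the SMD (solvation model based on density) continuum model of acetonitrile, a shift of -0.5 kcal/mol with the change of model. Taking the 89 counted steps of the class together, this change of model moves the barrier by -0.5 kcal/mol in the median; -0.7 kcal/mol to -0.3 kcal/mol covers eight of ten steps; this step, itself counted, lies within that span. If a further step of this class is in question, the estimate of the barrier in the SMD model of acetonitrile is the value in the conductor-like model of acetonitrile less 0.5 kcal/mol; the margin on that is 0.2 kcal/mol, the farthest that the span runs from its median; the margin takes up the spread of the shift: how near a continuum model comes to a real solvent is another matter. Put to this step, the rule gives 14.7 kcal/mol less 0.5 kcal/mol, or 14.2 kcal/mol: to the tenth the barrier computed in the SMD model of acetonitrile; with nothing taken off the gap would be 0.5 kcal/mol. A basis as small as def2-SVP describes oxidised sulfur poorly. On the same geometries the more reliable ωB97M-V/def2-TZVP puts this step's gas-phase barrier 10.1 kcal/mol higher than B3LYP-D3(BJ)/def2-SVP does.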